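Student: When someone quotes the barrier of this step, which number do they mean?

Tutor: Look at the step as drawn: `CC(=O)[N-:8]/[N+:2](C)=[N:7]/C.COC[CH:9]=[CH2:6]>>COC[C@H:9]1[N:7](C)[N:2](C)[N:8](C(C)=O)[CH2:6]1`. In the three-nitrogen partner, N8 carries the negative charge and an acetyl group, the middle atom N2 carries the positive charge and a methyl group, and N7 carries another methyl group. In the alkene, C9 bears the methoxymethyl group and C6 is the methylene end. N7-C9 and N8-C6 are the two bonds that form, N7-N2 drops to a single bond, and C9-C6 drops to a single bond. The product is a five-membered ring with three nitrogens in a row. The step drawn here, read from left to right, is a 1,3-dipolar cycloaddition of an azimine to an alkene.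

The saddle point here has the endo shape. How high does it stand? Does that height change with the kind of energy, and with the point from which we count?

For the numbers below, the level is ωB97M-V/def2-TZVP//B3LYP-D3(BJ)/def2-SVP in the gas phase and the energies are given in electronic energy, unless something else is named; a barrier is counted from the separated molecules. On that footing the calculation gives a barrier in electronic energy above the separated molecules at ωB97M-V/def2-TZVP//B3LYP-D3(BJ)/def2-SVP in the gas phase that comes to 12.1 kcal/mol. The next kind of energy brings a barrier in electronic energy with zero-point energy above the separated molecules at ωB97M-V/def2-TZVP//B3LYP-D3(BJ)/def2-SVP in the gas phase that comes to 14.3 kcal/mol.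

The enthalpy of activation is the heat content of the saddle point minus that of the starting molecules, with vibrational and thermal terms included. For this step the calculation has a barrier in enthalpy above the separated molecules at ωB97M-V/def2-TZVP//B3LYP-D3(BJ)/def2-SVP in the gas phase that comes to 13.3 kcal/mol. Free energy comes next, with a barrier in free energy (harmonic, 1 atm) above the separated molecules at ωB97M-V/def2-TZVP//B3LYP-D3(BJ)/def2-SVP in the gas phase that comes to 28.4 kcal/mol. A different treatment of the low modes gives a barrier in free energy (low modes after Grimme, 1 atm) above the separated molecules at ωB97M-V/def2-TZVP//B3LYP-D3(BJ)/def2-SVP in the gas phase that comes to 28.5 kcal/mol. With the harmonic treatment and the other standard state, the barrier stands at a barrier in free energy (harmonic, 1 M) above the separated molecules at ωB97M-V/def2-TZVP//B3LYP-D3(BJ)/def2-SVP in the gas phase that comes to 26.5 kcal/mol. With the Grimme treatment and that same standard state, the result is a barrier in free energy (low modes after Grimme, 1 M) above the separated molecules at ωB97M-V/def2-TZVP//B3LYP-D3(BJ)/def2-SVP in the gas phase that comes to 26.7 kcal/mol.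

Now the starting point of the count. The two partners also form a complex, and that complex is a zero of its own. From there the calculation has a barrier in electronic energy above the complex of the two partners at ωB97M-V/def2-TZVP//B3LYP-D3(BJ)/def2-SVP in the gas phase that comes to 20.8 kcal/mol. The same saddle point also carries a barrier in free energy (low modes after Grimme, 1 atm) above the complex of the two partners at ωB97M-V/def2-TZVP//B3LYP-D3(BJ)/def2-SVP in the gas phase that comes to 23.9 kcal/mol.

How far apart do the two zeros lie? Counted from the complex of the two partners the barrier in electronic energy at B3LYP-D3(BJ)/def2-SVP in the gas phase is 11.1 kcal/mol higher than counted from the separated molecules. One caution: in a basis of this size each partner borrows the other's basis functions once the two are close, which lowers the complex and the transition state by a few kcal/mol against the separated molecules (basis-set superposition).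

Where does the step lead? The path runs to a reaction energy in electronic energy between the minima at the two ends of the path at B3LYP-D3(BJ)/def2-SVP in the gas phase that comes to -27.0 kcal/mol. The step ends with a reaction energy in electronic energy between the minima at the two ends of the path at ωB97M-V/def2-TZVP//B3LYP-D3(BJ)/def2-SVP in the gas phase that comes to -29.6 kcal/mol.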